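`C1CC([CH2:1]/[CH:3]=[CH:9]\[CH:8]=[CH:10]/[CH:11]=[CH2:4])C1>>C1CC(/[CH:1]=[CH:3]/[CH:9]=[CH:8]\[CH:10]=[CH:11]/[CH3:4])C1`

`c1ccc([CH2:1]/[CH:3]=[CH:9]\[CH:8]=[CH:10]/[CH:11]=[CH2:4])nc1>>c1ccc(/[CH:1]=[CH:3]/[CH:9]=[CH:8]\[CH:10]=[CH:11]/[CH3:4])nc1`

The pair shown is made of two reactions of a single class: from left to right as drawn, a [1,7]-sigmatropic hydrogen shift each time.

The single change between the two structures is the group on C1: a cyclobutyl ring in the cyclobutyl member, a 2-pyridyl ring in the 2-pyridyl member. The left-hand side of each reaction is an open chain of seven carbons, running C1, C3, C9, C8, C10, C11, C4. There, C1 carries the group and H1, and C4 is a terminal methylene end. The right-hand side is an isomer with the same chain: C4 is a methyl end, and C1 is a doubly bonded carbon that carries the group and one hydrogen. The bond changes are alike in both members. H1-C4 forms and H1-C1 breaks. C1-C3, C9-C8 and C10-C11 each rise to a double bond; C3-C9, C8-C10 and C11-C4 each drop to a single bond. The cyclobutyl ring is joined to C1 through a ring carbon that carries one hydrogen, the 2-pyridyl ring through the carbon next to its nitrogen. On both sides of both reactions the group sits directly on C1, an atom whose bonds change, at the opposite end of the chain from C4.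

Only the kind of energy changes; level and medium stay B3LYP-D3(BJ)/def2-SVP and the gas phase; the same structures, optimised at B3LYP-D3(BJ)/def2-SVP, are used for both kinds of energy, and the harmonic frequencies come from that level; which member has the lower, that is the more negative, reaction energy is said only for differences above 1.0 kcal/mol; one definition serves both members: right-hand side less left-hand side, taken between the reactant and the product, each at its lowest located minimum; in the free energies the temperature is 298.15 K and each molecule is an ideal gas at 1 atm.

The cyclobutyl member's reaction energy in electronic energy amounts to -3.4 kcal/mol, the 2-pyridyl member's to -8.6 kcal/mol: a difference of 5.2 kcal/mol, and the 2-pyridyl member lies lower.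

The reaction energies in free energy are -4.0 kcal/mol (the cyclobutyl member) and -8.6 kcal/mol (the 2-pyridyl member); the 2-pyridyl member's reaction energy is the lower of the two, by 4.6 kcal/mol.

Run the 2-pyridyl member's reaction forwards and the cyclobutyl member's backwards, on paper: the energy of that exchange is the 2-pyridyl member's reaction energy less the cyclobutyl member's.

The shifts from electronic energy to free energy are -0.6 kcal/mol (the cyclobutyl member) and 0.0 kcal/mol (the 2-pyridyl member); the difference reads -5.2 kcal/mol in electronic energy and -4.6 kcal/mol in free energy and so changes by 0.6 kcal/mol.

For this class the count runs over 140 pairs, which draw on 63 reactions: signs aside, the median is 0.3 kcal/mol for a reaction energy's shift and 0.5 kcal/mol for a difference's change, and 0.8 kcal/mol bounds the change in eight pairs out of ten; a lower member can be named in electronic energy in 90 pairs: in free energy the same member is lower in 80, the other in none, and the call is too close in 10; that count includes this pair.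

Looking ahead to the next pair of this class, estimate the difference in free energy by the one in electronic energy; eight times out of ten the two lie within 0.8 kcal/mol; of the 90 ranked pairs the ranking survives in 80; here the difference is no steadier than a single reaction energy, whose median shift is 0.3 kcal/mol against 0.5 kcal/mol; what is measured is the change of the kind of energy, not the error of the harmonic treatment.

This pair's own difference changes by 0.6 kcal/mol between the two settings, within the rule's 0.8 kcal/mol; and the 2-pyridyl member keeps the lower reaction energy from electronic energy to free energy.

How often such an estimate holds was counted on some computed cases of the class; for further cases it may hold less often.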